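The case turns on one substituent, and the structures already show where it stands. The acetyl(methyl)amino member runs as `CC(=O)N(C)[C:2]1=[CH:1][CH2:4]S[CH2:9]1>>CC(=O)N(C)[c:2]1[cH:1][cH:4]s[cH:9]1.[H][H]`, and the ethyl member starts from `CC[C:2]1=[CH:1][CH2:4]S[CH2:9]1`. Nothing else differs between the two reactants. The ring of both reactants has five atoms, one of them sulfur. C4 and C9 flank the sulfur, and each carries a reacting hydrogen: H4 on C4, H9 on C9. In the step, H4-H9 forms, H4-C4 breaks and C9-H9 breaks, and the two hydrogens leave as dihydrogen. Drawn with localised bonds, the product ring shows three further changes: C4-C1 rises to a double bond, C2-C9 rises to a double bond and C1-C2 drops to a single bond. The varied group sits on C2. That atom is bonded to C9, a carbon that loses its hydrogen, and it belongs to none of the three bonds that form or break.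

The forecaster judged that the ethyl group would give a baseline barrier, with no conjugation to the ring double bond. It reasoned that the nitrogen lone pair of the acetyl(methyl)amino group would push into that double bond and would lower the reactant. The forecaster argued that this donation would be diluted at the transition state, over a ring supplied with electrons by sulfur. The forecaster concluded that the amide group would stabilise the reactant beyond the transition state and would raise the barrier. It concluded that the ethyl member would have the lower barrier, and it guessed a value for the gap.

The setting, unless another is named: electronic energy, ωB97M-V/def2-TZVP//B3LYP-D3(BJ)/def2-SVP, the gas phase, with a barrier measured from the reactant at its lowest located minimum. The blind forecast that the ethyl member would have the lower barrier does not hold: the barrier in electronic energy above the reactant at its lowest located minimum at ωB97M-V/def2-TZVP//B3LYP-D3(BJ)/def2-SVP in the gas phase for the ethyl member, 63.9 kcal/mol, is higher than that for the acetyl(methyl)amino member, 62.4 kcal/mol. As for the size of the gap, the blind forecast of 1.5 kcal/mol for the gap by which the ethyl member would lie below the other, both barriers taken in electronic energy above the reactant at its lowest located minimum at ωB97M-V/def2-TZVP//B3LYP-D3(BJ)/def2-SVP in the gas phase, came out 3.0 kcal/mol too large. Set side by side, the barrier in electronic energy above the reactant at its lowest located minimum at ωB97M-V/def2-TZVP//B3LYP-D3(BJ)/def2-SVP in the gas phase of the ethyl member lies 1.5 kcal/mol above that of the acetyl(methyl)amino member.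

The structures of the two saddle points can now be taken bond by bond. Bond orders are Wiberg bond orders in the IAO basis, at B3LYP-D3(BJ)/def2-SVP. The group stands on C2, bonded to C9. The bonds to ask about are C9-H9, on that carbon, and then H4-C4, on the other side of the sulfur. H4-C4 at the transition state of the acetyl(methyl)amino member, 1.54 Å, and C9-H9, 1.54 Å, are about the same, and at the transition state of the acetyl(methyl)amino member, H4-C4 and C9-H9 are about equally far along. For the ethyl member, H4-C4 at the transition state of the ethyl member, 1.54 Å, and C9-H9, 1.54 Å, are about the same, and C9-H9 and H4-C4 are about equally far along at the transition state of the ethyl member.

There remains the forming bond H4-H9: the two members are about the same in the H4-H9 distance, the H4-C4 distance, the C9-H9 distance, the mean share of their change in bond order that the three forming and breaking bonds have made and the synchronicity, all at the transition state. Along the path, the transition state is central in both members. The step ends with the separated ring and dihydrogen, and the reaction energy in electronic energy between the separate, relaxed molecules of the two sides at ωB97M-V/def2-TZVP//B3LYP-D3(BJ)/def2-SVP in the gas phase for the acetyl(methyl)amino member, 16.1 kcal/mol, and that for the ethyl member, 16.7 kcal/mol, are about the same. Finally, the method used for the geometries carries a barrier of its own for each member: the barrier in electronic energy above the reactant at its lowest located minimum at B3LYP-D3(BJ)/def2-SVP in the gas phase for the ethyl member, 60.9 kcal/mol, is higher than that for the acetyl(methyl)amino member, 59.0 kcal/mol.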